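How high is the barrier of the step `C[C@@]1(C2CC2)C[C@@H:6]2[CH:5]=[CH:9][C@H:3]1[N:8]=[N:2]2>>C[C@@]1(C2CC2)C[CH:6]=[CH:5][CH:9]=[CH:3]1.[N:2]#[N:8]`, and what does its transition state look like?

The forecaster could see the structures, the bonds that change, the level and the medium. It could see no number of the calculation, neither an energy nor a length. The step drawn here, read from left to right, is a retro-Diels-Alder loss of dinitrogen from the bicyclic adduct of an azine and an alkene. In the reactant, C6 and C3 are joined through the azo bridge of N2 and N8, and also through the alkene carbons C5 and C9. C3 stands next to the quaternary carbon, which bears the methyl group and the cyclopropyl group. C6 stands next to the methylene carbon that links it to the same quaternary carbon. As drawn, C6-N2 and N8-C3 break and dinitrogen leaves. C6-C5 and C3-C9 rise to double bonds, N2-N8 rises to a triple bond, C9-C5 drops to a single bond, and a six-membered ring with two conjugated double bonds remains.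

From these structures the forecaster reasoned that six electrons would move in a cycle. It expected both carbon-nitrogen bonds to break in one event. The forecaster argued that the release of dinitrogen would make the driving force very large. With such a driving force the transition state should come early. Both bonds should then be only partly stretched at the saddle point. The forecaster judged that the methyl group and the cyclopropyl group would neither donate nor withdraw strongly at the breaking bonds. Only a small difference between the two bonds should appear. The forecaster reasoned that N8-C3 would loosen slightly ahead of C6-N2, because C3 would flatten next to the quaternary carbon. The forecaster inferred that a loss of nitrogen from this frame should need only mild heating. The barrier was thought to lie well below that of saturated analogs.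

Now to the calculation. The level is ωB97M-V/def2-TZVP//B3LYP-D3(BJ)/def2-SVP in the gas phase, the energies are given in electronic energy and a barrier is counted from the reactant at its lowest located minimum, unless something else is named. The whole step carries a -38.5 kcal/mol reaction energy in electronic energy between the separate, relaxed molecules of the two sides at ωB97M-V/def2-TZVP//B3LYP-D3(BJ)/def2-SVP in the gas phase. For the climb to the saddle point the calculation gives a barrier of 11.3 kcal/mol in electronic energy above the reactant at its lowest located minimum at ωB97M-V/def2-TZVP//B3LYP-D3(BJ)/def2-SVP in the gas phase. The blind forecast of 27.0 kcal/mol for the barrier in electronic energy above the reactant at its lowest located minimum at ωB97M-V/def2-TZVP//B3LYP-D3(BJ)/def2-SVP in the gas phase was 15.7 kcal/mol too high.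

The saddle point has a single imaginary frequency of 493i cm-1, and the path runs in one stage. Next comes the bond at C6. The optimised structures have C6-N2 at 1.52 Å at the reactant end of the path and C6-N2 at 1.80 Å at the transition state. The forecast of 2.08 Å for C6-N2 was 0.28 Å too long. At C3, the same two points of the path carry N8-C3 at 1.53 Å at the reactant end of the path and N8-C3 at 1.83 Å at the transition state. The forecast of 2.14 Å for N8-C3 was 0.31 Å too long.

How far have the bonds come at that point? Bond orders are Wiberg bond orders in the IAO basis and charges are IAO charges, at B3LYP-D3(BJ)/def2-SVP. The two breaking bonds appear as C6-N2 with a bond order of 0.60 at the transition state and N8-C3 with a bond order of 0.59. The nitrogen pair has N2-N8 with a bond order of 2.31. The ring carbons have C6-C5 with a bond order of 1.24, C3-C9 with a bond order of 1.25 and C9-C5 with a bond order of 1.59. C6-N2 stands at 34% of its change in bond order, and N8-C3 stands at 36% of its change in bond order. The two breaking bonds have made 35% of their change in bond order on average. Along the path N8-C3 and C6-N2 change together, and N8-C3 and C6-N2 are about equally far along at the transition state. Of the stretching of the two breaking bonds in the imaginary mode, C6-N2 makes up 52%. There remains the place of the saddle point on the path. The blind forecast that the transition state would be early holds: the saddle point is early.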